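I start with what is drawn. `C=C[C:1]#[N+:4][O-:9]` is a short chain: C1 is triple-bonded to N4, and N4 is bonded to O9, with a formal plus on N4 and a formal minus on O9. A vinyl group sits on C1. `O=C1CCC[CH:5]=[C:2]1Cl` is a six-membered ring. C2 and C5 share the ring's double bond. C2 carries the chlorine and is bonded to the carbonyl carbon. C5 carries one hydrogen and is bonded to a ring methylene.

Two ends on each partner give two ways to join them. I write both out. Path 2 is `C=C[C:1]#[N+:4][O-:9].O=C1CCC[CH:5]=[C:2]1Cl>>C=C[C:1]1=[N:4][O:9][C@H:5]2CCCC(=O)[C@@:2]12Cl`: C1-C2 forms and O9-C5 forms. Path 1 is `C=C[C:1]#[N+:4][O-:9].O=C1CCC[CH:5]=[C:2]1Cl>>C=C[C:1]1=[N:4][O:9][C@:2]2(Cl)C(=O)CCC[C@H:5]12`: C1-C5 forms and O9-C2 forms. In both, C2-C5 drops to a single bond and C1-N4 drops to a double bond. Either way the reacting atoms form a ring of five atoms at the transition state. The chlorine ends up on the carbon bonded to C1 in the product of path 2, and on the carbon bonded to O9 in the product of path 1.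

I now take up a blind forecast, made from the structures alone. The forecaster reasoned that the carbonyl and the chlorine would polarise the double bond. It reasoned that C5 would be the electron-deficient end of the alkene. The forecaster mistook C1 for the nucleophilic end of the dipole and O9 for the electrophilic end; in a nitrile oxide the oxygen is the nucleophilic end and the carbon the electrophilic one. From that mistaken premise, the forecaster judged that pairing C1 with C5 and O9 with C2 would be the electronic match. It argued that the vinyl group on C1 would come close to the chlorine on path 2. It thought that the small oxygen would approach the substituted C2 with ease and that C1 would bond to C5 with ease. The forecaster expected that path 1 would have the lower barrier, and that the supposed electronic penalty and the spatial penalty of path 2 would add up in the gap.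

Barriers are counted from the separated molecules; unless something else is named they are given in electronic energy, in the gas phase, at ωB97M-V/def2-TZVP//B3LYP-D3(BJ)/def2-SVP. Concerning the order of the two paths, the blind forecast that path 1 would have the lower barrier does not hold: the barrier in electronic energy above the separated molecules at ωB97M-V/def2-TZVP//B3LYP-D3(BJ)/def2-SVP in the gas phase on path 1, 12.7 kcal/mol, is higher than that on path 2, 10.7 kcal/mol. The blind forecast of 3.5 kcal/mol for the gap by which path 1 would lie below the other, both barriers taken in electronic energy above the separated molecules at ωB97M-V/def2-TZVP//B3LYP-D3(BJ)/def2-SVP in the gas phase, came out 5.5 kcal/mol too large.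

Those are heights. Now I want the structures behind them. Bond orders are Wiberg bond orders in the IAO basis and charges are IAO charges, at B3LYP-D3(BJ)/def2-SVP. I take path 2. Its saddle point has 2.21 Å for C1-C2 and 2.15 Å for O9-C5 at the transition state of path 2. I compare the two new bonds. O9-C5 and C1-C2 are about equally far along at the transition state of path 2. Now the other pairing. The optimised structure of path 1 has 2.12 Å for C1-C5 and 2.47 Å for O9-C2 at the transition state of path 1. I ask the same question here. At the transition state of path 1, O9-C2 is less advanced than C1-C5. Then I place both saddle points along their paths. The transition state is early in both paths.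

Now I weigh the two paths from the common zero. The barrier in electronic energy above the separated molecules at ωB97M-V/def2-TZVP//B3LYP-D3(BJ)/def2-SVP in the gas phase of path 1 lies 2.0 kcal/mol above that of path 2. Path 2 is favoured over path 1, of the paths computed. I also have a second pair of barrier heights. The barrier in electronic energy above the separated molecules at B3LYP-D3(BJ)/def2-SVP in the gas phase on path 2, 6.3 kcal/mol, and that on path 1, 6.9 kcal/mol, are about the same. And the products? I compare the two ends of the fork. The reaction energy in electronic energy between the separate, relaxed molecules of the two sides at ωB97M-V/def2-TZVP//B3LYP-D3(BJ)/def2-SVP in the gas phase on path 2, -45.8 kcal/mol, is higher than that on path 1, -47.0 kcal/mol.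

Next I go through the charges at the two saddle points, atom by atom. On the alkene carbons, path 2 carries -0.10 e on C2 at the transition state of path 2 and -0.05 e on C5. Path 1 carries -0.13 e on C5 at the transition state of path 1 and -0.05 e on C2. At the oxygen, the charge on O9 at the transition state of path 2, -0.31 e, and that at the transition state of path 1, -0.29 e, are about the same. At the carbon bearing the vinyl group, the charge on C1 at the transition state of path 1, 0.03 e, is more negative than that at the transition state of path 2, 0.07 e. Does the charge on C1 go along with the barrier here? In this pair the lower barrier in electronic energy above the separated molecules at ωB97M-V/def2-TZVP//B3LYP-D3(BJ)/def2-SVP in the gas phase goes with the more positive charge on C1 at the transition state.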